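A: The reaction as drawn is `COc1ccc([C:7]2=[C:8](C#N)[C@@H:3]3O[C@H:4]2[CH:2]=[CH:6]3)cc1>>COc1ccc(-[c:7]2[c:8](C#N)[cH:3]o[cH:4]2)cc1.[CH:6]#[CH:2]`. The reactant carries a para-methoxyphenyl group on C7 and a cyano group on C8, and those two carbons share the double bond C8-C7. Next to them stand the bridgeheads: C3 is bonded to C8, C4 is bonded to C7, and each bridgehead bears one hydrogen and the bridging oxygen.

B: And the other side of the skeleton?

A: There C2 and C6 share a second double bond, and each of them bears one hydrogen and no other group. C6 is bonded to C3, and C2 is bonded to C4.

B: Count the rings for me.

A: The reactant is bicyclic. Going round the carbons alone gives a six-membered ring, and each path through the oxygen gives a five-membered ring.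

B: Which bonds must go to reach the products?

A: C3-C6 and C4-C2 break, and the unsubstituted two-carbon unit leaves as acetylene, `C#C`. What remains is `COc1ccc(-c2cocc2C#N)cc1`, a furan whose single five-membered ring holds the oxygen and four carbons.

B: Does any new bond form between atoms that were apart?

A: As drawn, none does: two bonds break, and every other change at these carbons is a change of bond order.

B: Where do the substituents end up?

A: The aryl group stays on C7 and the cyano group stays on C8, so they stand on neighbouring ring carbons of the furan. C3 and C4 flank the oxygen, and each keeps its hydrogen.

B: How high is the barrier to this cleavage?

A: Energies are electronic, at B3LYP-D3(BJ)/def2-SVP; the barrier is counted from the minimum at the reactant end of the path; each number in a solvent rests on single points at the gas-phase geometries and is set against the gas phase; 0.5 kcal/mol or less counts as about the same. For this step the calculation gives a barrier of 40.4 kcal/mol in the gas phase.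

B: Acetonitrile raises the barrier by 0.2 kcal/mol in the conductor-like model and raises it by 1.5 kcal/mol in SMD: the first counts as about the same as in the gas phase. Toluene raises the barrier by 0.1 kcal/mol in the conductor-like model and raises it by 1.8 kcal/mol in SMD: the first counts as about the same as in the gas phase. Acetonitrile and toluene leave the barrier about where the other does, 0.1 kcal/mol apart, both in the conductor-like model.

A: By charge is meant the IAO charge. The labelled atoms are the carbons C2, C3, C4, C6, C7 and C8 of the drawn reactant: C3-C6 and C4-C2 break, C3-C8 and C7-C4 rise to double bonds, C8-C7 drops to a single bond, and C2-C6 rises to a triple bond. At the transition state the labelled atoms bear about as much charge, signs aside, as at the reactant end of the path. Take 100 steps computed alike whose labelled atoms bear about as much charge, signs aside, at the transition state: acetonitrile in the conductor-like model lowers the barrier in 46 of them, leaves it about the same in 36 and raises it in 18; this step is among the 36 with about the same barrier; in SMD acetonitrile raises this step's barrier.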